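`Cl[C:4]([CH:6]=[C:9]=[O:5])=[O:7].COC[CH:2]=[O:10]>>COC[C@H:2]1[O:7][C:4](Cl)=[CH:6][C:9](=[O:5])[O:10]1`

`Cl[C:4]([CH:6]=[C:9]=[O:5])=[O:7].[CH2:2]=[O:10]>>Cl[C:4]1=[CH:6][C:9](=[O:5])[O:10][CH2:2][O:7]1`

The two reactions shown share their class: either one, taken from left to right as drawn, is a [4+2] cycloaddition of an alpha-oxoketene with a carbonyl compound to a 1,3-dioxin-4-one.

Both reactions have the same alpha-oxoketene on the left-hand side: C4 carries chlorine, has a double bond to O7 and is joined to C6, while C6 has a double bond to C9, which has a double bond to O5. Its partner on that side is a carbonyl compound in which C2 has a double bond to O10. In the methoxymethyl member this partner is methoxyacetaldehyde; in the hydrogen member it is formaldehyde. The right-hand side of each reaction is one molecule with a six-membered ring. The ring atoms run C2, O7, C4, C6, C9, O10. The new bonds are O7-C2 and C9-O10. O7-C4, C6-C9 and C2-O10 each drop to a single bond, and C4-C6 rises to a double bond. The one group changed from one member to the other stands on C2: methoxymethyl in the methoxymethyl member, hydrogen in the hydrogen member. On both sides it sits directly on an atom whose bonds change: on the left on the carbonyl carbon, on the right on the ring carbon between O7 and O10.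

Which member has the lower, that is the more negative, reaction energy is said only for differences above 1.0 kcal/mol; the same structures, those optimised in the gas phase, are used in both media; the level B3LYP-D3(BJ)/def2-SVP and electronic energy are common to the four reaction energies; for both members the reaction energy is taken between the separate, relaxed molecules of the two sides, right-hand side less left-hand side.

In the gas phase, -23.0 kcal/mol is computed as the reaction energy of the methoxymethyl member, -24.5 kcal/mol as that of the hydrogen member; the hydrogen member's reaction energy is the lower of the two, by 1.5 kcal/mol.

Taken in a conductor-like polarizable continuum model of toluene, the reaction energy is -21.5 kcal/mol in the methoxymethyl member's case and -24.1 kcal/mol in the hydrogen member's; the difference comes to 2.6 kcal/mol, and the lower value belongs to the hydrogen member.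

The difference, the hydrogen member's reaction energy less the methoxymethyl member's, is what a formal exchange would cost or give: the hydrogen member's reaction forwards together with the methoxymethyl member's backwards.

The methoxymethyl member's reaction energy shifts by +1.5 kcal/mol between the gas phase and the conductor-like model of toluene; the hydrogen member's shifts by +0.4 kcal/mol; the difference between the two changes by 1.1 kcal/mol, from -1.5 kcal/mol to -2.6 kcal/mol.

In this class, where 824 pairs of 468 reactions are counted, a pair's difference changes by a median of 0.3 kcal/mol, against 0.9 kcal/mol for a reaction energy alone, both as sizes; in eight pairs out of ten the change is 0.6 kcal/mol or less; for the 551 pairs that can be ranked in the gas phase, the ranking in the conductor-like model of toluene is the same in 524, reversed in none and too close to call in 27; that count includes this pair.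

In the case of one more pair from this class, the difference in the gas phase serves as the estimate in the conductor-like model of toluene, to within 0.6 kcal/mol eight times out of ten; of the 551 ranked pairs the ranking survives in 524; the 0.3 kcal/mol of a difference compares with 0.9 kcal/mol for a reaction energy on its own: at least double; the 0.6 kcal/mol reflects how the differences scatter, not how accurate the continuum model is.

This pair's own difference changes by 1.1 kcal/mol between the two settings, outside the rule's 0.6 kcal/mol; and the hydrogen member keeps the lower reaction energy from the gas phase to the conductor-like model of toluene.

How often such an estimate holds was counted on some computed cases of the class; for further cases it may hold less often.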